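`C/[CH:9]=[CH:10]/C.C[C:7](=[O:3])[O:4][OH:2]>>C[C@@H:9]1[C@@H:10](C)[O:2]1.C[C:7]([OH:3])=[O:4]`

`CS(=O)(=O)/[CH:10]=[CH:9]/C.C[C:7](=[O:3])[O:4][OH:2]>>CS(=O)(=O)[C@H:10]1[C@H:9](C)[O:2]1.C[C:7]([OH:3])=[O:4]`

The two reactions shown share their class: either one, taken from left to right as drawn, is an epoxidation of an alkene by a peracid (the Prilezhaev reaction).

The oxidant side is common to both reactions: the methyl member and the methylsulfonyl member each have the peracid `CC(=O)OO` on the left-hand side and acetic acid, `C[C:7](=[O:4])[OH:3]`, on the right-hand side. Beside the peracid, the methyl member has the alkene `C/[CH:9]=[CH:10]/C`, with a methyl group on each of C9 and C10. The methylsulfonyl member has the alkene `CS(=O)(=O)/[CH:10]=[CH:9]/C`, with a methyl group on C9 and a methylsulfonyl group on C10. Beside the acid, the right-hand sides hold the epoxides `C[C@@H:9]1[C@@H:10](C)[O:2]1` and `CS(=O)(=O)[C@H:10]1[C@H:9](C)[O:2]1`, in which O2 bridges C9 and C10. In both reactions C9-O2, C10-O2 and H2-O3 are new bonds, while O2-H2 and O2-O4 are lost. C9-C10 drops to a single bond, C7-O3 drops to a single bond, and O4-C7 rises to a double bond. The one changed group is the substituent on C10, methyl in one member and methylsulfonyl in the other. It sits directly on an atom whose bonds change: on the left-hand side C10 is a carbon of the double bond, and on the right-hand side it is a ring carbon bonded to O2.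

Structures are not part of the comparison: reactants and products are those optimised at B3LYP-D3(BJ)/def2-SVP for both levels; which member has the lower, that is the more negative, reaction energy is said only for differences above 1.0 kcal/mol; the four reaction energies are electronic energies, computed for the gas phase; a reaction energy is, for both members, the difference between the separate, relaxed molecules of the two sides, left-hand side subtracted from right-hand side.

At B3LYP-D3(BJ)/def2-SVP the methyl member shows a reaction energy of -50.1 kcal/mol, the methylsulfonyl member one of -48.1 kcal/mol; the difference comes to 2.0 kcal/mol, and the lower value belongs to the methyl member.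

Taken at B3LYP-D3(BJ)/def2-TZVP, the reaction energy is -47.7 kcal/mol in the methyl member's case and -44.7 kcal/mol in the methylsulfonyl member's; the difference comes to 3.0 kcal/mol, and the lower value belongs to the methyl member.

On paper, the methylsulfonyl member's reaction forwards and the methyl member's backwards add up to an exchange, whose energy is the methylsulfonyl member's reaction energy less the methyl member's.

Between B3LYP-D3(BJ)/def2-SVP and B3LYP-D3(BJ)/def2-TZVP the shifts in reaction energy are +2.4 kcal/mol for the methyl member, +3.4 kcal/mol for the methylsulfonyl member; the difference was +2.0 kcal/mol and becomes +3.0 kcal/mol: a change of 1.0 kcal/mol.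

From 412 reactions of this class 570 pairs were formed and counted: the median sizes are 2.9 kcal/mol for the shift of a reaction energy and 0.2 kcal/mol for the change of a difference; in eight pairs out of ten the change stays at 0.5 kcal/mol or less; 314 pairs can be ranked at B3LYP-D3(BJ)/def2-SVP, and at B3LYP-D3(BJ)/def2-TZVP the ranking is unchanged in 302, reversed in none and lost, as too close, in 12; that count includes this pair.

In the case of one more pair from this class, take the difference at B3LYP-D3(BJ)/def2-TZVP to be its value at B3LYP-D3(BJ)/def2-SVP: within 0.5 kcal/mol of that value eight times out of ten; of the 314 ranked pairs the ranking survives in 302; one reaction energy alone shifts by 2.9 kcal/mol in the median, at least double the 0.2 kcal/mol of a difference; the accuracy of either level is not what these counts test.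

The rule, applied to this pair, misses by 1.0 kcal/mol, outside the 0.5 kcal/mol allowed; the methyl member stays the lower member, at B3LYP-D3(BJ)/def2-SVP and at B3LYP-D3(BJ)/def2-TZVP.

How often such an estimate holds was counted on some computed cases of the class; for further cases it may hold less often.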